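In the reaction `NC1NC(=O)[NH:7][CH:1]=[CH:9]1>>N[C@H]1NC(=O)[N@@H+:7]2[CH-:1][C@H:9]12`, the reactant is a six-membered cyclic urea with a double bond between C1 and C9. C1 carries one hydrogen and is bonded to the ring nitrogen N7, which carries one hydrogen and the carbonyl carbon of the urea. C9 also carries one hydrogen, and its other ring neighbour is a saturated carbon that bears an amino group and is bonded to the other urea nitrogen. What changes in this step is this: a carbon-nitrogen bond forms and a carbon-carbon double bond becomes a single bond; the class of this step holds steps that start from one molecule, taken from a public data set and computed anew, that share one pattern of such changes with it. Of a structure only the changing bonds, and which of them have an atom in common, decide on membership; 10 non-hydrogen atoms is the largest member's size. The step involves this one molecule alone. The new bond N7-C9 forms between the ring nitrogen and the alkene carbon to which it is not bonded in the reactant, and C1-C9 drops to a single bond. New in the product are a three-membered ring of N7, C1 and C9 and a five-membered ring that shares the N7-C9 bond with it; the five-membered ring holds N7, C9, the amino-bearing carbon, the other urea nitrogen and the carbonyl carbon. N7 keeps its hydrogen and now bears a formal positive charge. C1 bears one hydrogen and a formal negative charge, and C9 keeps its hydrogen and has three bonds to ring atoms. On geometries from B3LYP-D3(BJ)/def2-SVP throughout: electronic energies in the gas phase, with barriers from the minimum at the reactant end of the path. This step's barrier is 95.8 kcal/mol at B3LYP-D3(BJ)/def2-SVP and 92.0 kcal/mol at ωB97M-V/def2-TZVP: it moves by -3.8 kcal/mol. Of its class 96 steps are computed alike: for them that move has a median of -0.5 kcal/mol, and eight of ten lie between -3.4 kcal/mol and +2.8 kcal/mol: this step lies under the lower end of that span. A small median move, -0.5 kcal/mol: the allowance is what to mind; the barrier at ωB97M-V/def2-TZVP of a next step computed alike is estimated by its barrier at B3LYP-D3(BJ)/def2-SVP with the class's median added, give or take 3.3 kcal/mol: it held in eight of ten or more of these steps. Left as it stands, this step's 95.8 kcal/mol at B3LYP-D3(BJ)/def2-SVP lies 3.8 kcal/mol from its barrier at ωB97M-V/def2-TZVP; with the median added the sum reads 95.3 kcal/mol and misses by 3.3 kcal/mol: within the allowance; the allowance is the longer of the span's two sides from the median, so a step beyond the end nearer the median can still lie within the allowance. This step belongs to the 96 steps counted.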